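A forecaster handed a reaction sees atoms and their connections, and a calculation's numbers stay hidden from it. In this case it was given the structures, the bonds that change, the level and the medium; it had no barrier, distance or charge to work from. The reaction as drawn is `C1CC1[N+:7](=[CH2:2])[O-:5].CO/[CH:3]=[CH:8]/C#N>>CO[C@@H:3]1[CH2:2][N:7](C2CC2)[O:5][C@H:8]1C#N`.

As drawn, from left to right, this step is a 1,3-dipolar cycloaddition of a nitrone to an alkene.

Partner A is `[CH2:2]=[N+:7]([O-:5])C1CC1`, which bears C2, O5 and N7, and partner B is `CO/[CH:3]=[CH:8]/C#N`, which bears C3 and C8. In partner A, N7 stands between C2 and O5 and carries a cyclopropyl group. In partner B, a methoxy group stands on C3 and a cyano group on C8. The bonds C2-C3 and O5-C8 form, and the product is a five-membered ring of C2, C3, C8, O5 and N7. The path treated here is the exo one.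

The forecaster reasoned that the methoxy group on C3 would donate into the double bond and that the cyano group on C8 would withdraw from it. It reasoned that this donation would partly cancel the activating effect of the cyano group. The forecaster concluded that the alkene should be somewhat less reactive for that reason. It expected the barrier to carry the mark of that partial cancellation. The forecaster reasoned that the carbon-carbon contact would lead and that the carbon-oxygen contact would lag. The forecaster thought the imbalance would stay mild since the nitrone oxygen should be a competent terminus. Both forming bonds were expected to be still long at the saddle point. The forecaster pictured a geometry neither early nor late, so a central transition state was expected.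

For the energies of the calculation, unless something else is named, an energy here is an electronic energy at ωB97M-V/def2-TZVP on geometries from B3LYP-D3(BJ)/def2-SVP in the gas phase and a barrier is counted from the separated molecules. The climb to the saddle point comes out as a barrier of 18.0 kcal/mol in electronic energy above the separated molecules at ωB97M-V/def2-TZVP//B3LYP-D3(BJ)/def2-SVP in the gas phase. The blind forecast of 14.0 kcal/mol for the barrier in electronic energy above the separated molecules at ωB97M-V/def2-TZVP//B3LYP-D3(BJ)/def2-SVP in the gas phase was 4.0 kcal/mol too low. The step as a whole comes with a reaction energy of -25.6 kcal/mol in electronic energy between the separate, relaxed molecules of the two sides at ωB97M-V/def2-TZVP//B3LYP-D3(BJ)/def2-SVP in the gas phase.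

The frontier orbitals of the separate partners come next. Partner A has the HOMO of partner A at -6.1 eV at B3LYP-D3(BJ)/def2-SVP and the LUMO of partner A at -0.7 eV at B3LYP-D3(BJ)/def2-SVP. Partner B has the HOMO of partner B at -6.8 eV at B3LYP-D3(BJ)/def2-SVP and the LUMO of partner B at -1.1 eV at B3LYP-D3(BJ)/def2-SVP. The gap from the HOMO of partner B to the LUMO of partner A at B3LYP-D3(BJ)/def2-SVP, 6.1 eV, is larger than the gap from the HOMO of partner A to the LUMO of partner B at B3LYP-D3(BJ)/def2-SVP, 5.1 eV.

The geometry of the saddle point is the next question. The optimised structure has C2-C3 measuring 1.96 Å at the transition state. The forecast of 2.20 Å for C2-C3 was 0.24 Å too long. At the oxygen end of the dipole it has O5-C8 measuring 2.30 Å. The forecast of 2.35 Å for O5-C8 was 0.05 Å too long, which counts as a hit. The ring closes at the end of the path with C2-C3 measuring 1.54 Å at the product end of the path and O5-C8 measuring 1.44 Å.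

Charges are IAO charges and bond orders are Wiberg bond orders in the IAO basis, at B3LYP-D3(BJ)/def2-SVP. At the oxygen end the path starts from -0.51 e on O5 at the reactant end of the path and reaches -0.41 e on O5 at the transition state. At the carbon end of the dipole it starts from -0.26 e on C2 at the reactant end of the path and reaches -0.20 e on C2 at the transition state.

The forming pair at the saddle point consists of C2-C3 with a bond order of 0.52 and O5-C8 with a bond order of 0.28. The bonds within the two partners stand at C2-N7 with a bond order of 1.26, C3-C8 with a bond order of 1.33 and N7-O5 with a bond order of 1.29. C2-C3 has covered 54% of the way to its product bond order, while O5-C8 has covered 28% of the way to its product bond order. The imbalance between the two bonds is larger than the forecaster expected. The two forming bonds have made 41% of their change in bond order on average. The path has a single stage, and along the path O5-C8 lags behind C2-C3. The structure has a synchronicity of 0.69 at the transition state. On the position along the path, the blind forecast that the transition state would be central holds: the saddle point is central.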